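Which bonds have to be made and broken when these two molecules react, as in `N#CC[N:8]=[N+:5]=[N-:7].CC/[CH:2]=[CH:1]\C>>CC[C@H:2]1[N:7]=[N:5][N:8](CC#N)[C@H:1]1C`?

As drawn, from left to right, this step is a 1,3-dipolar cycloaddition of an azide to an alkene. Two bonds have to be made, N8-C1 and N7-C2, and no bond is drawn as broken outright. N8-N5 drops to a single bond, and C1-C2 drops to a single bond. The azide is a chain of three nitrogens: N8 carries a methylene group that bears the cyano group, N5 in the middle has a formal plus charge, and N7 at the end has a formal minus charge. The alkene is a pentene with its double bond between C1 and C2. C1 bears a methyl group, C2 bears an ethyl group, each carries one hydrogen, and the two groups are drawn cis. At the saddle point the reacting atoms form a ring of five atoms. The product carries no formal charge on any atom, and N5 is joined to N7 by a double bond. Its ring holds three nitrogens and two carbons, with the methyl group on C1, the ethyl group on C2 and the cyanomethyl group on N8, and both ring carbons have a drawn configuration.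

The zero of every barrier is the separated molecules; one level serves throughout, B3LYP-D3(BJ)/def2-SVP, and the energies are electronic; the geometries are those optimised in the gas phase, and a solvent model enters by single-point energies on them. This step's barrier stands at 13.0 kcal/mol in a conductor-like polarizable continuum model of acetonitrile and at 11.8 kcal/mol in the SMD (solvation model based on density) continuum model of acetonitrile; the shift with the change of model is -1.2 kcal/mol. Among the steps counted for the class, 647 in all, the median shift of the barrier is -1.4 kcal/mol; eight of ten lie between -1.7 kcal/mol and -1.0 kcal/mol; this step, itself counted, lies within that span. For a further step that belongs to this class, the class's rule gives that step's barrier in the SMD model of acetonitrile as the one in the conductor-like model of acetonitrile less 1.4 kcal/mol; the margin on that is 0.4 kcal/mol (so far does the span reach from its median); such a margin leaves each model's own error aside. This step's barrier by the rule is 13.0 kcal/mol less 1.4 kcal/mol, which is 11.6 kcal/mol; computed in the SMD model of acetonitrile, the barrier is 11.8 kcal/mol; the two lie 0.2 kcal/mol apart, inside the margin; had nothing been taken off, 1.2 kcal/mol would lie between the two.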